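Bonds to make and break, straight off the drawing: `Fc1ccc([C:3]#[N+:4][CH2-:9])cc1.CC(=O)[C:7]#[CH:2]>>CC(=O)[C:7]1=[CH:2][CH2:9][N:4]=[C:3]1c1ccc(F)cc1`.

The step drawn here, read from left to right, is a 1,3-dipolar cycloaddition of a nitrile ylide to an alkyne.

Two new bonds are needed, C3-C7 and C9-C2. No link between atoms is gone as drawn; the drawing changes the multiplicity of two existing links instead. C7-C2 is a triple bond on the left and a double bond on the right. C3 and N4 are triply bonded on the left and doubly bonded on the right.

The left side holds two separate molecules. One is the nitrile ylide `[CH2-:9][N+:4]#[C:3]c1ccc(F)cc1`. Its C3 carries a phenyl ring with fluorine para to it, N4 has the formal plus charge, and C9 is a methylene end with the formal minus charge. The other is the alkyne `[CH:2]#[C:7]C(C)=O`, with four carbons in all. Its C2 is the terminal carbon and carries one hydrogen, while C7 carries an acetyl group.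

The right side is the single molecule `CC(=O)[C:7]1=[CH:2][CH2:9][N:4]=[C:3]1c1ccc(F)cc1`, with no formal charges and a five-membered ring of four carbons and one nitrogen. The ring order is C3, C7, C2, C9, N4, with N4 bonded back to C3. The two substituted ring carbons are neighbours: the carbon with the fluorophenyl ring sits directly beside the carbon with the acetyl group. The alkyne's hydrogen-bearing end is now bonded to the methylene carbon, which has N4 as its other ring neighbour.

All energies are electronic energies in the gas phase; each reaction energy is taken between the separate, relaxed molecules of the two sides; both levels are run on one set of geometries, from B3LYP-D3(BJ)/def2-SVP.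

The reaction energy of this step is -86.1 kcal/mol at B3LYP/def2-SVP, -93.8 kcal/mol at B3LYP-D3(BJ)/def2-SVP; the shift is -7.7 kcal/mol.

Among the 296 steps counted for this class, the median shift is -7.3 kcal/mol, with eight of ten between -9.4 kcal/mol and -5.8 kcal/mol; among those counted, this step lies inside that span.

As to a further step of the class, the estimate of the reaction energy at B3LYP-D3(BJ)/def2-SVP is the value at B3LYP/def2-SVP less 7.3 kcal/mol, with a margin of 2.1 kcal/mol, as far as that span reaches from the median; the margin tells how well the one level can stand in for the other in this class, not how accurate either is.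

Worked on this step, -86.1 kcal/mol less 7.3 kcal/mol makes -93.4 kcal/mol, where B3LYP-D3(BJ)/def2-SVP gives -93.8 kcal/mol, 0.4 kcal/mol away, inside the margin.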